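`CCC[N-:3]/[N+:1](C)=[N:5]/C.FC(F)(F)[C:2]#[CH:7]`

On the nitrogen partner a propyl group sits on N3 and methyl groups sit on N1 and N5, while on the alkyne a trifluoromethyl group sits on C2 and a single hydrogen on C7: `CCC[N-:3]/[N+:1](C)=[N:5]/C.FC(F)(F)[C:2]#[CH:7]>>CCC[N:3]1[N:1](C)[N:5](C)[CH:7]=[C:2]1C(F)(F)F`.

The step drawn here, read from left to right, is a 1,3-dipolar cycloaddition of an azimine to an alkyne.

The azimine, `CCC[N-:3]/[N+:1](C)=[N:5]/C`, is an open chain with N3, N1 and N5 in a row. N3 carries the formal negative charge, N1 carries the formal positive charge, and N1 is double-bonded to N5. The alkyne, `[CH:7]#[C:2]C(F)(F)F`, is a terminal one, with a triple bond between C2 and C7. The product, `CCC[N:3]1[C:2](C(F)(F)F)=[CH:7][N:5](C)[N:1]1C`, is one neutral molecule built on a ring of five atoms, three nitrogens and two carbons. Two bonds are new. N5-C7 forms between the methyl-bearing N5 and the hydrogen-bearing C7, and N3-C2 forms between the propyl-bearing N3 and the carbon with the trifluoromethyl group. N5-N1 drops to a single bond, and C7-C2 drops to a double bond. No pair of atoms joined in the reactants is parted in the product. The product as drawn has no formal charge on N3 or N1.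

The comparison is of electronic energies in the gas phase; the geometries come from B3LYP-D3(BJ)/def2-SVP and stay the same at both levels; a reaction energy is the difference between the separate, relaxed molecules of the two sides. From B3LYP/def2-SVP to B3LYP-D3(BJ)/def2-SVP this step's reaction energy goes from -54.3 kcal/mol to -61.9 kcal/mol, a shift of -7.6 kcal/mol. Among the 413 steps counted for this class, the median shift is -8.1 kcal/mol, with eight of ten between -9.8 kcal/mol and -6.8 kcal/mol; this step is among those counted and lies inside that span. For a further step of this class, the reaction energy at B3LYP-D3(BJ)/def2-SVP is estimated as the one at B3LYP/def2-SVP less 8.1 kcal/mol, allowing 1.7 kcal/mol, as far as that span reaches from the median; the margin tells how well the one level can stand in for the other in this class, not how accurate either is. For this step the rule yields -54.3 kcal/mol less 8.1 kcal/mol, that is -62.4 kcal/mol; the calculation at B3LYP-D3(BJ)/def2-SVP has -61.9 kcal/mol; the difference, 0.5 kcal/mol, is inside the margin.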